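`N#C[C:6](=[CH2:9])[CH-:4][N+:7]#[C:5]c1ccoc1`

Let us start with what is on the board. The cyano group sits on C6, and C6 also carries the methylene end, C9, through a double bond. Next to C6 stands C4, the carbon with the formal negative charge, and C4 is bonded to N7, which has the formal positive charge. N7 is triple-bonded to C5, and C5 carries the furan ring. We write the whole change out: `N#C[C:6](=[CH2:9])[CH-:4][N+:7]#[C:5]c1ccoc1>>N#C[C:6]1=[CH:4][N:7]=[C:5](c2ccoc2)[CH2:9]1`.

As drawn, from left to right, this step is a 1,5-electrocyclisation of a C-vinyl nitrile ylide.

On the right we see a new bond, C5-C9, and it closes a ring. C4-C6 rises to a double bond, and C6-C9 drops to a single bond. C5-N7 is drawn triple on the left and double on the right. The product, `N#CC1=CN=C(c2ccoc2)C1`, holds a five-membered ring.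

How high is the climb from `C=C(C#N)[CH-][N+]#Cc1ccoc1` to the saddle point? Where does that barrier land when we change the kind of energy? And where does it land when we keep the geometries and change the level of theory?

We begin by fixing our convention: what follows is electronic energy at ωB97M-V/def2-TZVP on geometries from B3LYP-D3(BJ)/def2-SVP in the gas phase, with each barrier counted from the reactant at its lowest located minimum, wherever nothing else is named. For this step, the calculation finds a barrier that comes to 8.6 kcal/mol in electronic energy above the reactant at its lowest located minimum at ωB97M-V/def2-TZVP//B3LYP-D3(BJ)/def2-SVP in the gas phase.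

Now we go through the kinds of energy. With the zero-point term included, we have a barrier that comes to 8.4 kcal/mol in electronic energy with zero-point energy above the reactant at its lowest located minimum at ωB97M-V/def2-TZVP//B3LYP-D3(BJ)/def2-SVP in the gas phase. Enthalpy brings a barrier that comes to 7.8 kcal/mol in enthalpy above the reactant at its lowest located minimum at ωB97M-V/def2-TZVP//B3LYP-D3(BJ)/def2-SVP in the gas phase.

The free energy of activation is the difference in Gibbs free energy between the saddle point and the reactant minimum, with the thermal and vibrational terms included.

The harmonic treatment gives a barrier that comes to 9.8 kcal/mol in free energy (harmonic, 1 atm) above the reactant at its lowest located minimum at ωB97M-V/def2-TZVP//B3LYP-D3(BJ)/def2-SVP in the gas phase. Handling the low modes separately, we reach a barrier that comes to 9.2 kcal/mol in free energy (low modes after Grimme, 1 atm) above the reactant at its lowest located minimum at ωB97M-V/def2-TZVP//B3LYP-D3(BJ)/def2-SVP in the gas phase. We then change the standard state, and the harmonic treatment shows a barrier that comes to 9.8 kcal/mol in free energy (harmonic, 1 M) above the reactant at its lowest located minimum at ωB97M-V/def2-TZVP//B3LYP-D3(BJ)/def2-SVP in the gas phase. With the low modes handled separately as well, we arrive at a barrier that comes to 9.2 kcal/mol in free energy (low modes after Grimme, 1 M) above the reactant at its lowest located minimum at ωB97M-V/def2-TZVP//B3LYP-D3(BJ)/def2-SVP in the gas phase.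

We can also write these as shifts at the level of the geometries. Taking the harmonic case, at B3LYP-D3(BJ)/def2-SVP in the gas phase, free energy (harmonic, 1 atm) in place of electronic energy raises the barrier, counted from the reactant at its lowest located minimum, by 1.2 kcal/mol. For the low-mode case, at B3LYP-D3(BJ)/def2-SVP in the gas phase, free energy (low modes after Grimme, 1 M) in place of electronic energy moves the barrier, counted from the reactant at its lowest located minimum, by 0.6 kcal/mol: the two values count as about the same.

We turn to the level of theory. On the geometries optimised at B3LYP-D3(BJ)/def2-SVP, the saddle point's and those of the minima on both sides, the barrier in electronic energy above the reactant at its lowest located minimum in the gas phase comes to 11.0 kcal/mol at B3LYP-D3(BJ)/def2-SVP, 11.0 kcal/mol at B3LYP/6-31G(d), 10.7 kcal/mol at M06-2X/6-31G(d), 9.3 kcal/mol at PBE0-D3(BJ)/def2-TZVP and 8.6 kcal/mol at ωB97M-V/def2-TZVP. Taking the comparisons one at a time, from B3LYP-D3(BJ)/def2-SVP to B3LYP/6-31G(d)//B3LYP-D3(BJ)/def2-SVP the barrier, counted from the reactant at its lowest located minimum, moves by 0.0 kcal/mol: the two values count as about the same; both barriers are in electronic energy in the gas phase. Next on the board, with B3LYP-D3(BJ)/def2-SVP as the reference, M06-2X/6-31G(d)//B3LYP-D3(BJ)/def2-SVP moves the barrier, counted from the reactant at its lowest located minimum, by no more than 0.3 kcal/mol, in electronic energy in the gas phase: the two values count as about the same. Then, with B3LYP-D3(BJ)/def2-SVP as the reference, PBE0-D3(BJ)/def2-TZVP//B3LYP-D3(BJ)/def2-SVP gives a barrier, counted from the reactant at its lowest located minimum, that is 1.7 kcal/mol lower, in electronic energy in the gas phase.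

Finally, we look at where the step leads. The step shows a reaction energy that comes to -44.9 kcal/mol in electronic energy between the minima at the two ends of the path at B3LYP-D3(BJ)/def2-SVP in the gas phase. It also shows a reaction energy that comes to -52.2 kcal/mol in electronic energy between the minima at the two ends of the path at ωB97M-V/def2-TZVP//B3LYP-D3(BJ)/def2-SVP in the gas phase.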